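This case turns on two small molecules and the groups they bring to the reacting atoms. In the sulfine `[O-:3]/[S+:7]=[CH:5]/C1CC1`, C5 carries a cyclopropyl group and one hydrogen and is bonded to S7, and S7 is bonded to O3. The formal positive charge stands on S7 and the formal negative charge on O3. In the alkyne `FC(F)(F)[C:4]#[C:6]C(F)(F)F`, C4 and C6 each carry a trifluoromethyl group, so the alkyne is symmetric as drawn. The reaction, with labels on the reacting atoms, is `C1CC1/[CH:5]=[S+:7]/[O-:3].FC(F)(F)[C:4]#[C:6]C(F)(F)F>>FC(F)(F)[C:4]1=[C:6](C(F)(F)F)[O:3][S:7][C@H:5]1C1CC1`.

The step drawn here, read from left to right, is a 1,3-dipolar cycloaddition of a sulfine (a thiocarbonyl oxide) to an alkyne.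

Of the sulfine, the two terminal atoms C5 and O3 take up the new bonds, with S7 between them. C5-C4 forms and O3-C6 forms. C5-S7 drops to a single bond, and C4-C6 drops to a double bond. O3-S7 is drawn as a single bond on both sides. The drawn product is a ring of five atoms, running C4, C6, O3, S7, C5 and back to C4. Each of C4 and C6 keeps its trifluoromethyl group, and C5 keeps its cyclopropyl group and its hydrogen and appears as a stereocentre. The formal charges of the sulfine are absent from the drawn product.

The structures leave several matters open. Where along the stretch of the path in which the bonds change does the transition state lie? How high is the barrier? In how many stages does the path run? Do C5-C4 and O3-C6 change together or one after the other? What energy separates the two ends of the path?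

Throughout, by bond order is meant the Wiberg bond order in the IAO basis, by charge the IAO charge. The level is B3LYP-D3(BJ)/def2-SVP in the gas phase and the energies are given in electronic energy, unless something else is named; a barrier is counted from the complex of the two partners.

The pairs to watch along the path are C5 with C4 and O3 with C6, the atoms of the two new bonds. In the calculation, at 1% of the stretch of the path in which the bonds change the electronic energy at B3LYP-D3(BJ)/def2-SVP in the gas phase is 4.6 kcal/mol above the complex of the two partners, with C5-C4 at 2.83 Å (bond order 0.05), O3-C6 at 2.44 Å (0.08).

Next in view is the saddle point. There the reacting atoms form a ring of five atoms: C4, C6, O3, S7 and C5. The transition state comes at 42% of the stretch of the path in which the bonds change. Judged by how far the bond changes have come, the transition state is early. The climb in the calculation comes out as a 10.0 kcal/mol barrier in electronic energy above the complex of the two partners at B3LYP-D3(BJ)/def2-SVP in the gas phase. Beside it stands a 16.8 kcal/mol barrier in electronic energy above the complex of the two partners at ωB97M-V/def2-TZVP//B3LYP-D3(BJ)/def2-SVP in the gas phase. As for the number of stages, the path has a single stage.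

That leaves the question of the two new bonds, which the computed path addresses bond by bond. C5-C4 reaches half of its change at 59% of the stretch of the path in which the bonds change, and O3-C6 reaches half of its change at 53% of that stretch.

Then the four atoms C5, C4, O3 and C6 come back into view, on the far side of the saddle point. The optimised path has this: at 74% of the stretch of the path in which the bonds change the electronic energy at B3LYP-D3(BJ)/def2-SVP in the gas phase is 13.0 kcal/mol below the complex of the two partners, with C5-C4 at 2.04 Å (bond order 0.73), O3-C6 at 1.49 Å (0.93).

The point at 74% of that stretch is not the path's end: its energy stands 50.9 kcal/mol above the minimum at the product end of the path. The calculation gives a reaction energy in electronic energy between the minima at the two ends of the path at B3LYP-D3(BJ)/def2-SVP in the gas phase that comes to -63.9 kcal/mol. A basis as small as def2-SVP describes oxidised sulfur poorly. B3LYP-D3(BJ)/def2-SVP puts this step's reaction energy too low: on the same geometries ωB97M-V/def2-TZVP gives -55.7 kcal/mol.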